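Problem. The substituted oxolane `CC1COCC1N` splits into an aminoaldehyde, `NCC=O`, and an alkene, `C=CC`, in the single step `C[CH:8]1[CH2:3][O:9][CH2:4][CH:2]1N>>N[CH2:2][CH:4]=[O:9].C[CH:8]=[CH2:3]`. How high is the barrier of this step, and what is its reaction energy? As to the convention, the level is B3LYP-D3/TZVP in the gas phase and the energies are given in electronic energy, unless something else is named; a barrier is counted from the reactant as the data set optimised it on its own. The energies are the RGD1 data set's own, at B3LYP-D3/TZVP; the set assigned the saddle point to this reaction with a trained classifier and reports no path followed from it at a DFT level; bond orders and charges are ours, at B3LYP-D3(BJ)/def2-SVP on the data set's geometries.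

Solution. The reactant is a ring of five atoms: O9, C4, C2, C8 and C3. C2 bears the amino group, C8 bears the methyl group, and H4 is one of the two hydrogens on C4. In the products, C8 and C3 belong to the alkene, while C2, C4 and O9 belong to the aldehyde. Two ring bonds must therefore go: C3-O9 breaks and C2-C8 breaks. That alone leaves C2 one bond short. The products show the remedy: C4-H4 breaks and C2-H4 forms, so the hydrogen stands on the neighbouring carbon. C4-O9 rises to a double bond, and C8-C3 rises to a double bond as well. Four bonds form or break, two gain in order, and the reacting atoms C2, C8, C3, O9, C4 and H4 form a ring of six atoms at the transition state.

What does the saddle point look like? Are the two ring bonds cut to the same degree, and where does the hydrogen stand? For what follows, charges are IAO charges and bond orders are Wiberg bond orders in the IAO basis, at B3LYP-D3(BJ)/def2-SVP on the data set's geometries. On the two ring bonds, C3-O9 stands at 85% of its change in bond order at the transition state, and C2-C8 stands at 85% of its change in bond order. The geometry there shows C3-O9 measuring 2.46 Å and C2-C8 measuring 2.59 Å. How much double-bond character has appeared in the two fragments? The calculation gives C8-C3 with a bond order of 1.77 and C4-O9 with a bond order of 1.28.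

Next comes the hydrogen. As for its two distances, C2-H4 at the transition state, 1.89 Å, is longer than C4-H4, 1.15 Å. In bond order, C4-H4 stands at 18% of its change in bond order at the transition state, and C2-H4 stands at 11% of its change in bond order. Set against the ring bonds, at the transition state, C4-H4 is less advanced than C3-O9, and at the transition state, C2-H4 is less advanced than C2-C8. Where does the saddle point lie overall? Here on average the four forming and breaking bonds stand at 50% of their change in bond order at the transition state, and this is a central transition state.

How high does such a saddle point lie? The calculation gives a barrier of 65.5 kcal/mol in electronic energy at B3LYP-D3/TZVP in the gas phase (above the reactant as the data set optimised it on its own). What do the two products cost or return? The calculation gives a reaction energy of 16.0 kcal/mol in electronic energy at B3LYP-D3/TZVP in the gas phase (between the molecules of the two sides, each as the data set optimised it on its own). For the back reaction of aldehyde and alkene, it gives a reverse barrier of 49.5 kcal/mol in electronic energy at B3LYP-D3/TZVP in the gas phase (above the separate products, each as the data set optimised it on its own).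

The answer: a barrier of 65.5 kcal/mol in electronic energy at B3LYP-D3/TZVP in the gas phase (above the reactant as the data set optimised it on its own); a reaction energy of 16.0 kcal/mol in electronic energy at B3LYP-D3/TZVP in the gas phase (between the molecules of the two sides, each as the data set optimised it on its own).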